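The forecaster in this case could see the structures, the bonds that change, the level and the medium, and it could see no energy, no length and no bond order from the calculation. The step as drawn is `COC(=O)[C:11]1=[C:1](C(F)(F)F)[C@:8]2(F)[C:5](=O)[O:4][C@H:9]1[CH:3]=[CH:10]2>>O=[C:5]=[O:4].COC(=O)[c:11]1[cH:9][cH:3][cH:10][c:8](F)[c:1]1C(F)(F)F`. The step drawn here, read from left to right, is a retro-Diels-Alder loss of carbon dioxide from the bicyclic adduct of a 2-pyrone and an alkyne.

The drawing can be read atom by atom. A six-membered carbon ring runs through C11, C1, C8, C10, C3 and C9, with double bonds at C1-C11 and C10-C3. A bridge of two atoms, the carbonyl carbon C5 and the oxygen O4, spans the ring from C8 to C9. C8 carries the fluorine and has no hydrogen, C9 carries one hydrogen, C1 bears the trifluoromethyl group and C11 bears the ester group. Two bonds break as drawn, C8-C5 and C9-O4. C5 and O4 leave with the carbonyl oxygen as carbon dioxide, and all six ring carbons stay behind in a benzene ring with the three substituents in their places.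

The forecaster reasoned that forming a benzene ring and releasing carbon dioxide should make the step strongly exothermic. It concluded that the transition state should be early. The forecaster reasoned that loosening C8-C5 would cost more at a quaternary carbon with a fluorine. It expected the cleavage of C9-O4 to be assisted by the developing delocalization in the ring and by the carbonyl on C5. From this the forecaster expected C9-O4 to be stretched further than C8-C5 at the transition state. The forecaster judged that the fluorine on C8 and the trifluoromethyl-bearing alkene would slightly destabilize the transition state, and it expected the ester on C11 to help by delocalizing. On this reasoning the forecaster guessed a barrier in electronic energy.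

Now the calculation. In the computed path, the path runs in one stage, and the saddle point carries a single imaginary frequency of 645i cm-1. C8-C5 makes up 52% of the stretching of the two breaking bonds in the imaginary mode, and C9-O4 makes up 48% of the stretching of the two breaking bonds in the imaginary mode.

The carbon-carbon bond of the bridge starts with a C8-C5 distance of 1.56 Å at the reactant end of the path, and the optimised saddle point has a C8-C5 distance of 1.82 Å at the transition state. The forecast of 2.00 Å for C8-C5 is 0.18 Å longer than the calculated value. The carbon-oxygen bond of the bridge starts with a C9-O4 distance of 1.46 Å at the reactant end of the path, and the same saddle point has a C9-O4 distance of 1.87 Å at the transition state. The forecast of 2.10 Å for C9-O4 is 0.23 Å longer than the calculated value.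

Distances say where the atoms stand, and bond orders add what the bonds have become. The charges are IAO charges and the bond orders are of Wiberg's kind, in the IAO basis, at B3LYP-D3(BJ)/def2-SVP. The bond order of C9-O4 at the transition state, 0.48, is smaller than that of C8-C5, 0.56. Within the bridge, the saddle point has an O4-C5 bond order of 1.41 at the transition state. The ring bonds at C8 appear with a C8-C10 bond order of 1.09 and a C8-C1 bond order of 1.08, and those at C9 with a C3-C9 bond order of 1.17 and a C9-C11 bond order of 1.12. The two ring bonds drawn double in the reactant stand at a C10-C3 bond order of 1.71 and a C1-C11 bond order of 1.61.

The ring ends of the two breaking bonds can also be read by their charges. The calculation has C8 with a charge of 0.25 e at the reactant end of the path and C8 with a charge of 0.24 e at the transition state. For the other ring end it has C9 with a charge of 0.07 e at the reactant end of the path and C9 with a charge of 0.06 e at the transition state.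

How far the two breaking bonds have come is a matter of their bond orders. C8-C5 has covered 35% of the way to its product bond order, and C9-O4 has covered 47% of the way to its product bond order. The two breaking bonds have made 41% of their change in bond order on average, and the computed saddle point has a synchronicity of 0.86 at the transition state. On the place of the saddle point along the path, the blind forecast that the transition state would be early does not hold: the transition state is central.

The energies remain. The level is ωB97M-V/def2-TZVP//B3LYP-D3(BJ)/def2-SVP in the gas phase and the energies are given in electronic energy, unless something else is named; a barrier is counted from the reactant at its lowest located minimum. The step as a whole comes with a reaction energy of -47.3 kcal/mol in electronic energy between the separate, relaxed molecules of the two sides at ωB97M-V/def2-TZVP//B3LYP-D3(BJ)/def2-SVP in the gas phase. The climb to the saddle point comes out as a 20.5 kcal/mol barrier in electronic energy above the reactant at its lowest located minimum at ωB97M-V/def2-TZVP//B3LYP-D3(BJ)/def2-SVP in the gas phase. The blind forecast of 28.0 kcal/mol for the barrier in electronic energy above the reactant at its lowest located minimum at ωB97M-V/def2-TZVP//B3LYP-D3(BJ)/def2-SVP in the gas phase lies 7.5 kcal/mol over the calculated value.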